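The step is drawn as `COC[CH2:9][OH:7].C[CH:6]=[O:8]>>COC[CH:9]=[O:7].C[CH2:6][OH:8]`. As drawn, from left to right, this step is an uncatalysed transfer of two hydrogens from an alcohol to a carbonyl group. The alcohol `COC[CH2:9][OH:7]` bears its hydroxyl oxygen O7 on C9, and C9 also holds H9, a second hydrogen and a methylene neighbour that bears the methoxy group. O7 carries H7. The aldehyde `C[CH:6]=[O:8]` has its carbonyl carbon C6 joined to a methyl group and one hydrogen, with O8 as the carbonyl oxygen. H9 passes from C9 to C6: H9-C9 breaks and H9-C6 forms. H7 passes from O7 to O8: O7-H7 breaks and H7-O8 forms. C9-O7 rises to a double bond and C6-O8 drops to a single bond. The products are the aldehyde `COCC=O` and the alcohol `CCO`. Barriers are told in electronic energy, at B3LYP-D3(BJ)/def2-SVP; nothing was optimised in a solvent model: the gas-phase geometries are kept, and the energy in such a model is computed on them as they are; every barrier is taken from the separated molecules. For this step the calculation gives a barrier of 24.0 kcal/mol in a conductor-like polarizable continuum model of acetonitrile and of 23.1 kcal/mol in the SMD (solvation model based on density) continuum model of acetonitrile: a change of -0.9 kcal/mol. With 249 steps of this class counted, the barrier shifts by a median of -0.8 kcal/mol, in eight of ten steps by -1.0 kcal/mol to -0.5 kcal/mol; this step, itself counted, lies within that span. With a further step of the class in view, the estimate of the barrier in the SMD model of acetonitrile is the value in the conductor-like model of acetonitrile less 0.8 kcal/mol, in most cases within 0.3 kcal/mol, the farthest that the span runs from its median; the margin is on the shift alone, not on how true either model is. For the step at hand, 24.0 kcal/mol less 0.8 kcal/mol gives 23.2 kcal/mol, while the SMD model of acetonitrile gives 23.1 kcal/mol; the gap, 0.1 kcal/mol, lies inside the margin; the barrier in the conductor-like model of acetonitrile, left as it is, lies 0.9 kcal/mol from the value computed in the SMD model of acetonitrile.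

How often such an estimate holds was counted on some computed cases of the class; for further cases it may hold less often.

On the same geometries the more reliable ωB97M-V/def2-TZVP puts this step's gas-phase barrier 8.5 kcal/mol higher than B3LYP-D3(BJ)/def2-SVP does.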